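`[CoH:3]<-1(<-[C-]#[O+])(<-[P:2](C)(C)C)(<-[CH:6](Cn2ncc3c(SCc4ccc(cc4)Cl)ncnc32)=[CH2:1]1)<-[C-:5]#[O+]`

A: Both sides of the step carry the same fused heterocycle with its chlorobenzyl sulfide, and the same cobalt with P2 and its carbonyl ligands. `[CoH:3]<-1(<-[C-]#[O+])(<-[P:2](C)(C)C)(<-[CH:6](Cn2ncc3c(SCc4ccc(cc4)Cl)ncnc32)=[CH2:1]1)<-[C-:5]#[O+]>>[Co:3](<-[P:2](C)(C)C)([CH2:1][CH2:6]Cn1ncc2c(SCc3ccc(cc3)Cl)ncnc12)(<-[C-:5]#[O+])<-[C-]#[O+]`

B: What sits on the metal?

A: In the starting complex Co3 carries trimethylphosphine and two carbon monoxide ligands. H3 and the alkene C6-C1 complete the set, and C6 carries the methylene that leads to the heterocycle. An arrow in the drawing marks a ligand atom that lends electrons to the metal, and neighbouring carbons with arrows are held side-on as one unit.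

B: The step is an insertion of an alkene into a cobalt-hydrogen bond that gives the linear alkyl. C6-H3 forms, and Co3-H3 and Co3-C6 pass into an agostic contact. It is not drawn, but at the end H3 and C6 are still held by Co3, an agostic contact.

A: The alkene starts lined up with the bond from Co3 to H3. On Co3, P2 starts opposite H3, and at the end it still stands opposite H3.

B: How were the points computed?

A: The neural network potential OrbMol v2 gave both energies and geometries; OrbMol v2 was fitted to ωB97M-V/def2-TZVPD, and a small network trained at this level on similar steps corrected energies and geometries alike. The complex was taken as a singlet at all three points. One arrangement of the ligands was computed. No other reactive group of the molecule was examined.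

B: The forecaster had the drawing, the kind of step, the method and a note on the starting form, but no number. The forecaster reasoned that little reorganisation stood before the hydrogen's move, and that a hydride on a late first-row metal, weakened by the strong donor opposite it, would migrate readily. It judged that the carbon monoxide ligands kept the metal electron-poor enough to accept the developing alkyl, while the phosphine's donation supported the electron-deficient centre. It reasoned that delivering hydrogen to the substituted carbon C6 cost a little, yet it expected low steric strain, with the substituent held away from the metal and the remote sulfide and chlorophenyl parts playing almost no role. It expected a modest barrier and a mildly downhill step, with a beta carbon-hydrogen contact from C6 partly repaying the lost coordination. For the saddle point it pictured an agostic arrangement, the hydrogen bridging and still near the metal, with Co3-H3 stretched only slightly and C6-H3 still long.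

A: What did the calculation find? The zero is the starting minimum, with gas-phase electronic energy. The step passes through a saddle point 2.0 kcal/mol above the start. One starting conformer lies behind the barrier. For the barrier the forecast was 8.0 kcal/mol, 6.0 kcal/mol too high.

B: And the overall energy? The second minimum sits 1.3 kcal/mol below the first, and the profile holds a barrier of 3.3 kcal/mol for the way back. On end minus start the forecaster offered -6.0 kcal/mol, which is 4.7 kcal/mol too low. In one direction, forward or back, the barrier lies near the error of the method. Zero-point energy is left out of the electronic energies, and a hydrogen moves in this step.

A: How far has the hydrogen moved at the saddle?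

B: C6-H3 is 1.64 Å at the saddle point and 1.25 Å in the product form. The guess for C6-H3 at the transition state, 1.70 Å, ended up 0.06 Å too long. At the saddle point Co3-H3 reads 1.49 Å; it is 1.48 Å in the reactant form and 1.59 Å in the product form. The guess for Co3-H3 in the transition state, 1.52 Å, came out 0.03 Å too long.

A: And the carbon framework around cobalt?

B: Co3-C6 is 2.15 Å in the reactant form, 2.11 Å in the transition structure and 2.13 Å in the product form. C6-C1 is 1.37 Å in the reactant form, 1.40 Å at the transition state and 1.46 Å in the product form. At the transition state Co3-C1 is 2.07 Å, in the product form 1.98 Å.

A: What do the ligands do meanwhile?

B: Co3-C5 moves from 1.76 Å in the reactant form to 1.78 Å at the transition state and to 1.81 Å in the product form. Co3-P2 is 2.18 Å in the reactant form, 2.16 Å in the transition structure and 2.13 Å in the product form. The drawing fixed which carbon ends on cobalt, and the calculation did not choose it.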